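`CC(C)[C:3]1=[C:5](Cl)[C:2](=[O:7])[C:8](=[O:10])[O:1]1>>CC(C)[C:3]([C:5](Cl)=[C:2]=[O:7])=[O:1].[C-:8]#[O+:10]`

`Fc1ccc([C:3]2=[C:5](Cl)[C:2](=[O:7])[C:8](=[O:10])[O:1]2)cc1>>[O+:10]#[C-:8].Fc1ccc([C:3](=[O:1])[C:5](Cl)=[C:2]=[O:7])cc1`

Taken from left to right as drawn, the one reaction is a loss of carbon monoxide from a furan-2,3-dione to an alpha-oxoketene and so is the other.

Both the isopropyl member and the 4-fluorophenyl member start from the same five-membered ring, made up of O1, C3, C5, C2 and C8. C5 carries a chlorine, C2 carries the carbonyl oxygen O7, and C8 carries the carbonyl oxygen O10. The left-hand side is this one molecule in each case. The right-hand side has two molecules: carbon monoxide, made up of C8 and O10, and an open chain in which C3 is a ketone carbon and C5, C2 and O7 make up the ketene. Two ring bonds are gone on the right: O1-C8 breaks and C8-C2 breaks, which opens the ring and releases C8 from the chain. The right-hand side has no bond between atoms that were unconnected on the left. Its new features are changes in bonds already there. O1-C3 rises to a double bond, the ketone carbonyl. C2-C5 rises to a double bond, and C5-C3 drops to a single bond. C8-O10 rises to a triple bond. From one member to the other, the one change is the group on C3: isopropyl in one, 4-fluorophenyl in the other. On both sides of each reaction this group sits directly on C3, an atom whose bonds change. In the 4-fluorophenyl member the fluorine lies further off, on the benzene ring carbon opposite the one bonded to C3.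

Both reaction energies are defined alike: the difference between the separate, relaxed molecules of the two sides, with the left-hand side subtracted; the same structures, those optimised at B3LYP-D3(BJ)/def2-SVP, are used at both levels; the reaction energies compared are electronic ones, for the gas phase; lower means further towards the negative; at 1.0 kcal/mol or less apart, two reaction energies are too close to call.

Taken at M06-2X/def2-TZVP, the reaction energy is 19.4 kcal/mol in the isopropyl member's case and 21.8 kcal/mol in the 4-fluorophenyl member's: the isopropyl member is lower in reaction energy by 2.4 kcal/mol.

At ωB97M-V/def2-TZVP, 19.0 kcal/mol is computed as the reaction energy of the isopropyl member, 20.5 kcal/mol as that of the 4-fluorophenyl member; the difference comes to 1.5 kcal/mol, and the lower value belongs to the isopropyl member.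

The difference, the 4-fluorophenyl member's reaction energy less the isopropyl member's, is itself a reaction energy: that of a formal exchange, the 4-fluorophenyl member's reaction run forwards and the isopropyl member's run backwards.

Putting ωB97M-V/def2-TZVP in place of M06-2X/def2-TZVP shifts the isopropyl member's reaction energy by -0.4 kcal/mol and the 4-fluorophenyl member's by -1.3 kcal/mol; the difference between the two changes by 0.9 kcal/mol, from +2.4 kcal/mol to +1.5 kcal/mol.

For this class the count runs over 345 pairs, which draw on 238 reactions: the median sizes are 0.6 kcal/mol for the shift of a reaction energy and 0.2 kcal/mol for the change of a difference; in eight pairs out of ten the change stays at 0.7 kcal/mol or less; of 197 pairs with a lower member at M06-2X/def2-TZVP, that member is still the lower at ωB97M-V/def2-TZVP in 184, the other one in none, and the call is too close in 13; that count includes this pair.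

If a further pair from the class is to be judged, the difference at M06-2X/def2-TZVP is kept as the estimate at ωB97M-V/def2-TZVP, with 0.7 kcal/mol either way covering eight cases out of ten; of the 197 ranked pairs the ranking survives in 184; single reaction energies are shifted at least twice as much, 0.6 kcal/mol against 0.2 kcal/mol in the median; agreement between the two settings is counted; the accuracy of either level is a separate matter.

Held against that rule, this pair's difference changes by 0.9 kcal/mol, outside the rule's 0.7 kcal/mol; at M06-2X/def2-TZVP as at ωB97M-V/def2-TZVP, the lower reaction energy belongs to the isopropyl member.

How often such an estimate holds was counted on some computed cases of the class; for further cases it may hold less often.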